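The starting molecule carries an amidine carbon, bearing an imine nitrogen and a methylamino group, joined to an oxime carbon that holds a hydroxyl group; the product is a ketenimine whose enol carbon bears a hydrazine nitrogen.

`[H]/[N:5]=[C:3](/[C:2](O)=[N:9]/O)[NH:4]C>>C[NH:4][N:9](O)[C:2](O)=[C:3]=[NH:5]`

As drawn, N4-N9 forms and N4-C3 breaks, so the methylamino group passes from carbon to the oxime nitrogen.

Bond by bond, the Wiberg order (IAO basis, at B3LYP-D3(BJ)/def2-SVP) at the reactant end of the path, then at the transition state, then at the product end: N4-N9 0.01, 0.70, 1.06; N4-C3 1.18, 0.81, 0.01; C2-C3 0.97, 1.32, 1.67; C3-N5 1.76, 1.66, 2.08; C2-N9 1.70, 1.04, 1.02.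

The migrating nitrogen N4 is held between the oxime nitrogen N9 and the amidine carbon C3, and at the transition state N4-N9, which forms, has gone through 65% of its change in bond order, the most among the bonds that form or break, and N4-C3, which breaks, through 31%, the least.

A synchronicity of 1 would mean that the bonds that form or break (N4-N9 and N4-C3) have all gone through the same share of their change in bond order at the transition state; it is 0.65, and the bonds that only change their order are not counted in it.

The IAO charges on the labelled atoms, at B3LYP-D3(BJ)/def2-SVP, in e, again at the reactant end of the path, the transition state and the product end: N4 -0.33, -0.10, -0.28; C3 0.24, 0.16, 0.13; C2 0.32, 0.07, 0.17; N9 -0.21, -0.04, -0.01; N5 -0.49, -0.57, -0.36.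

C2 is the oxime carbon, bonded to a hydroxyl group, to N9 and to C3, and the largest shift toward negative charge among the labelled atoms on the way to the transition state is C2's: 0.25 e.

The nitrogen of the methylamino group carries one hydrogen and one methyl group throughout, and among the labelled atoms N4 has become more positive by 0.23 e on the way to the transition state, more than any other.

Added up over the changing bonds that end at one atom, the Wiberg orders at the reactant end of the path, at the transition state and at the product end come to: C2 (C2-C3 and C2-N9): 2.67, 2.36, 2.69, lowest at the transition state; N4 (N4-N9 and N4-C3): 1.19, 1.51, 1.07, highest at the transition state.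

For the passage of the methylamino group through the ring of four atoms made of N4, C3, C2 and N9, the calculation gives a barrier in electronic energy above the minimum at the reactant end of the path at ωB97M-V/def2-TZVP//B3LYP-D3(BJ)/def2-SVP in the gas phase that comes to 90.4 kcal/mol.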